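`C[Si:1](C)(C)[C@H:5]1[CH:9]=[CH:7][CH:8]=[C:6]1c1ccco1>>C[Si:1](C)(C)[C@@H:9]1[CH:5]=[C:6](c2ccco2)[CH:8]=[CH:7]1`

`CC(=O)[C:6]1=[CH:8][CH:7]=[CH:9][C@H:5]1[Si:1](C)(C)C>>CC(=O)[C:6]1=[CH:5][C@H:9]([Si:1](C)(C)C)[CH:7]=[CH:8]1`

One class holds both reactions shown: taken from left to right as drawn, either one is a [1,5]-sigmatropic shift of a silyl group around a cyclopentadiene ring.

Both reactions share one frame: a five-membered carbon ring with two double bonds in the ring and a trimethylsilyl group on its one saturated carbon. The left-hand side of the 2-furyl member and that of the acetyl member each carry this silyl group on C5, flanked in the ring by C6 and C9. Each right-hand side is an isomer of its left-hand side, with the silyl group on C9, which has become the saturated ring carbon. In both members Si1-C9 forms and Si1-C5 breaks. C5-C6 rises to a double bond, as does C7-C8; C9-C7 drops to a single bond, as does C8-C6. One group distinguishes the two members: a furan ring joined through the carbon beside its oxygen in the 2-furyl member, and an acetyl group joined through its carbonyl carbon in the acetyl member. This group stands on C6 on both sides of each reaction, and C6 itself belongs to C5-C6 and C8-C6. On the left-hand side C6 is next to the silicon-bearing C5; on the right-hand side C5 stands between C6 and the silicon-bearing C9.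

What is compared throughout is the electronic reaction energy in the gas phase; reactants and products keep the structures optimised at B3LYP-D3(BJ)/def2-SVP, at whichever level their energy is computed; two reaction energies within 1.0 kcal/mol of each other are too close to call; otherwise the more negative one is named as the lower; for both members the reaction energy is taken between the reactant and the product, each at its lowest located minimum, right-hand side less left-hand side.

For the reaction energy at B3LYP-D3(BJ)/def2-SVP the calculation returns 1.9 kcal/mol for the 2-furyl member and 4.0 kcal/mol for the acetyl member; the difference comes to 2.1 kcal/mol, and the lower value belongs to the 2-furyl member.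

At ωB97M-V/def2-TZVP the reaction energy of the 2-furyl member is 1.1 kcal/mol and that of the acetyl member 2.2 kcal/mol; the 2-furyl member's reaction energy is the lower of the two, by 1.1 kcal/mol.

The difference, the acetyl member's reaction energy less the 2-furyl member's, is itself a reaction energy: that of a formal exchange, the acetyl member's reaction run forwards and the 2-furyl member's run backwards.

On going from B3LYP-D3(BJ)/def2-SVP to ωB97M-V/def2-TZVP the reaction energy of the 2-furyl member shifts by -0.8 kcal/mol, the one of the acetyl member by -1.8 kcal/mol; the difference was +2.1 kcal/mol and becomes +1.1 kcal/mol: a change of 1.0 kcal/mol.

Within the class (132 counted pairs from 107 reactions), one reaction energy shifts by 0.9 kcal/mol and a pair's difference by 0.9 kcal/mol (median sizes); in eight pairs out of ten the difference changes by 1.6 kcal/mol at most; 112 pairs can be ranked at B3LYP-D3(BJ)/def2-SVP, and at ωB97M-V/def2-TZVP the ranking is unchanged in 106, reversed in none and lost, as too close, in 6; that count includes this pair.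

For one more pair from the class, the difference at B3LYP-D3(BJ)/def2-SVP is kept as the estimate at ωB97M-V/def2-TZVP, with 1.6 kcal/mol either way covering eight cases out of ten; of the 112 ranked pairs the ranking survives in 106; here the difference is no steadier than a single reaction energy, whose median shift is 0.9 kcal/mol against 0.9 kcal/mol; agreement between the two settings is counted; the accuracy of either level is a separate matter.

In this pair the difference changes by 1.0 kcal/mol, within the rule's 1.6 kcal/mol; the ranking is the same both times: the 2-furyl member lies lower at B3LYP-D3(BJ)/def2-SVP and at ωB97M-V/def2-TZVP.

How often such an estimate holds was counted on some computed cases of the class; for further cases it may hold less often.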